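What happens to the bonds in the step `[H]/N=C(\C)[C:2](=C)/[C:1](=[CH:4]\C)[NH2:7]>>[H]/N=C(\C)[C:2](=C)[CH:4](C)[C-:1]=[NH2+:7]`, and how high is its barrier? The bond C2-C4 has to be made and the bond C1-C2 has to be broken. The steps of its class are taken from two public data sets and computed anew: those in which the same pattern of bonds between the same elements forms, breaks and changes in order.

The reactant is an open chain with three double bonds: two between carbon atoms and one between carbon and nitrogen. C1 carries the amino group with N7 and is double-bonded to C4. C4 carries one hydrogen and a methyl group. C2 is bonded to C1, holds a methylene end by a double bond, and is bonded to the imine carbon. That imine carbon bears a methyl group and a nitrogen with one hydrogen, and this whole imine unit stays untouched in the step. C2, with its methylene end and its imine unit, is attached to C1 in the reactant and to C4 in the product, a shift between neighbouring atoms. C1-C4 drops to a single bond in the same step, and C1-N7 rises to a double bond. Every hydrogen stays on its atom, so reactant and product are isomers. At the saddle point C1, C2 and C4 form a three-membered ring, and the C1-N7 bond lies outside it. The product has C2-C4 as its new bond. C4 now bears C1, C2, a hydrogen and a methyl group; C1 bears C4 and N7 and a formal negative charge; N7 bears two hydrogens and a formal positive charge.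

On geometries from B3LYP-D3(BJ)/def2-SVP throughout: electronic energies in the gas phase, with barriers from the minimum at the reactant end of the path. From M06-2X/def2-TZVP to ωB97M-V/def2-TZVP this step's barrier goes from 64.6 kcal/mol to 65.8 kcal/mol: by +1.2 kcal/mol. For that change the class's median is -0.3 kcal/mol over 116 steps computed alike; eight of ten lie between -1.1 kcal/mol and +0.6 kcal/mol; this step lies over the upper end of that span. A small median move, -0.3 kcal/mol: what counts on a next step of this class computed alike is the allowance, 0.9 kcal/mol around the barrier at M06-2X/def2-TZVP with the median added: it held in eight of ten or more of these steps. For this step the sum is 64.3 kcal/mol and the barrier at ωB97M-V/def2-TZVP 65.8 kcal/mol: 1.5 kcal/mol apart, outside the allowance; without the median added the miss is 1.2 kcal/mol; this step is one of the 116 steps counted.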